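`O=C1CC[N+:9](=[CH2:7])[N-:4]1.C/[CH:3]=[CH:1]\OC(F)(F)F>>C[C@@H:3]1[N:4]2C(=O)CC[N:9]2[CH2:7][C@@H:1]1OC(F)(F)F`

`O=C1CC[N+:9](=[CH2:7])[N-:4]1.C/[CH:3]=[CH:1]\CC#N>>C[C@@H:3]1[N:4]2C(=O)CC[N:9]2[CH2:7][C@@H:1]1CC#N`

The two reactions shown share their class: either one, taken from left to right as drawn, is a 1,3-dipolar cycloaddition of an azomethine imine to an alkene.

The single change between the two structures is the group on C1 of the alkene: trifluoromethoxy in the trifluoromethoxy member, cyanomethyl in the cyanomethyl member. In the trifluoromethoxy member an oxygen atom links C1 to the trifluoromethyl group. In the cyanomethyl member a methylene carbon links C1 to the cyano group.

The left-hand side of each reaction holds two molecules. One is the azomethine imine, the same in both members, built on a five-membered ring with two adjacent nitrogen atoms and a carbonyl group. In it, N9 bears the positive formal charge and is joined by a double bond to C7, a methylene carbon outside the ring; N4 bears the negative formal charge and is bonded to the carbonyl carbon. The other molecule is the alkene, with a double bond between C1 and C3 and a methyl group on C3.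

The right-hand side of each reaction is one molecule with no formal charges. Two bonds form: C7-C1 and N4-C3. C7-N9 drops to a single bond. C1-C3 drops to a single bond. Every bond between labelled atoms on the left-hand side is still there on the right-hand side. The new ring is five-membered and shares the nitrogen-nitrogen bond with the original ring. Its atoms are C1, C3, N4, N9 and C7. The varied group stands directly on C1, an atom whose bonds change, on both sides of the reaction; on the right-hand side, C1 lies in the new ring between C3 and C7.

Only the medium changes; the reaction energies stay electronic and at B3LYP-D3(BJ)/def2-SVP; which member has the lower, that is the more negative, reaction energy is said only for differences above 1.0 kcal/mol; the four numbers rest on the structures optimised in the gas phase; either member's reaction energy is a difference between the separate, relaxed molecules of the two sides: right-hand side less left-hand side.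

In the gas phase, -42.5 kcal/mol is computed as the reaction energy of the trifluoromethoxy member, -44.7 kcal/mol as that of the cyanomethyl member, so that the cyanomethyl member lies 2.2 kcal/mol lower.

In a conductor-like polarizable continuum model of toluene the reaction energy of the trifluoromethoxy member is -39.0 kcal/mol and that of the cyanomethyl member -41.0 kcal/mol: a difference of 2.0 kcal/mol, and the cyanomethyl member lies lower.

Run the cyanomethyl member's reaction forwards and the trifluoromethoxy member's backwards, on paper: the energy of that exchange is the cyanomethyl member's reaction energy less the trifluoromethoxy member's.

On going from the gas phase to the conductor-like model of toluene the reaction energy of the trifluoromethoxy member shifts by +3.5 kcal/mol, the one of the cyanomethyl member by +3.7 kcal/mol; the difference between the two changes by 0.2 kcal/mol, from -2.2 kcal/mol to -2.0 kcal/mol.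

For 288 counted pairs from 303 reactions of the class, the median shift of a reaction energy is 2.9 kcal/mol in size, the median change of a difference 0.4 kcal/mol; eight in ten differences change by 0.8 kcal/mol or less; ranking is possible in the gas phase for 200 pairs: in the conductor-like model of toluene the ranking comes out the same in 184, opposite in none, too close to call in 16; this pair is one of the pairs counted for the class.

Given a further pair from this class, take the difference in the conductor-like model of toluene to be its value in the gas phase: within 0.8 kcal/mol of that value eight times out of ten; in 184 of the 200 ranked pairs the lower member stays the same; one reaction energy alone shifts by 2.9 kcal/mol in the median, at least double the 0.4 kcal/mol of a difference; the counts compare one setting with the other and give no verdict on the continuum model.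

The rule, applied to this pair, misses by 0.2 kcal/mol, within the 0.8 kcal/mol allowed; the ranking is the same both times: the cyanomethyl member lies lower in the gas phase and in the conductor-like model of toluene.

How often such an estimate holds was counted on some computed cases of the class; for further cases it may hold less often.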